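`Cl[C:6](/[CH:4]=[CH:9]/COC[CH:2]=[CH2:7])=[CH2:5]`

The chlorine sits on C6, which carries a double bond to the methylene end C5 and a single bond to C4. C4 is doubly bonded to C9, and C9 bears the first methylene group of an ether chain. That chain passes through the oxygen to a second methylene group on C2, and C2 is doubly bonded to the terminal carbon C7. The step as drawn is `Cl[C:6](/[CH:4]=[CH:9]/COC[CH:2]=[CH2:7])=[CH2:5]>>Cl[C:6]1=[CH:4][C@H:9]2COC[C@H:2]2[CH2:7][CH2:5]1`. The step drawn here, read from left to right, is an intramolecular Diels-Alder reaction. Two bonds form, C9-C2 and C5-C7. C9-C4, C6-C5 and C2-C7 each drop to a single bond, and C4-C6 rises to a double bond. The drawn product holds a six-membered carbon ring fused to a five-membered ring that contains the oxygen.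

The forecaster judged both partners to be unactivated, with the chlorine on C6 as a mild perturbation. It expected the tether to lower the barrier a little, and the closing of the five-membered ring should raise it a little. The forecaster reasoned that the short ether chain would hold C9 and C2 close, so C9-C2 should change ahead of C5-C7. The forecaster expected the path to run in one stage, with one transition state and no intermediate. It pictured that transition state as central.

For the energies that come next, unless the sentence names something else, read every energy as electronic energy at B3LYP-D3(BJ)/def2-SVP in the gas phase and every barrier as measured from the minimum at the reactant end of the path. For the bonds, by bond order is meant the Wiberg bond order in the IAO basis. Along the path the pairs to watch are C9 with C2 and C5 with C7: once 3% of the stretch of the path in which the bonds change lies behind, the electronic energy at B3LYP-D3(BJ)/def2-SVP in the gas phase has come to 8.1 kcal/mol above the minimum at the reactant end of the path; C9-C2 measures 2.67 Å (bond order 0.05), C5-C7 measures 2.69 Å (0.07).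

Where does the transition state lie? The transition state lies at 44% of the stretch of the path in which the bonds change. As for its place on the way, the blind forecast that the transition state would be central does not hold: the two forming bonds have made 34% of their change in bond order at the transition state, on average: by that measure (under 40% early, over 60% late) it is early; where it lies on the way, in per cent of the stretch, is another measure.

How high is the transition state? The calculation gives a barrier that comes to 22.4 kcal/mol in electronic energy above the minimum at the reactant end of the path at ωB97M-V/def2-TZVP//B3LYP-D3(BJ)/def2-SVP in the gas phase. For the level of the geometry it gives a barrier that comes to 17.3 kcal/mol in electronic energy above the minimum at the reactant end of the path at B3LYP-D3(BJ)/def2-SVP in the gas phase. The blind forecast of 24.0 kcal/mol for the barrier in electronic energy above the minimum at the reactant end of the path at B3LYP-D3(BJ)/def2-SVP in the gas phase was 6.7 kcal/mol too high.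

Do C9-C2 and C5-C7 change one after the other? The blind forecast that C9-C2 would change before C5-C7 along the path has the numbers leaning against it: after a nearly level start they put C5-C7 ahead late on the path, though not by enough on every measure for a firm call. The forecast that the path would run in one stage holds: along the path the bonds change in one stage.

The same two pairs, C9 with C2 and C5 with C7, come up again here: once 76% of the stretch of the path in which the bonds change lies behind, the electronic energy at B3LYP-D3(BJ)/def2-SVP in the gas phase has come to 3.3 kcal/mol below the minimum at the reactant end of the path; C9-C2 measures 1.98 Å (bond order 0.75), C5-C7 measures 1.81 Å (0.86). At 76% of that stretch the path is not yet at its end: the energy there lies 38.7 kcal/mol above the minimum at the product end of the path. The calculation closes the step with a reaction energy that comes to -42.0 kcal/mol in electronic energy between the minima at the two ends of the path at B3LYP-D3(BJ)/def2-SVP in the gas phase.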